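In the labelled drawing `CC(=O)OC[C@H]1[C@H](C)[C@H:7]2[C:5](=O)[O:9][C@@H:8]1[CH:3]=[CH:6]2>>O=[C:5]=[O:9].CC(=O)OC[C@H]1[C@H](C)[CH:7]=[CH:6][CH:3]=[CH:8]1`, the lactone carbonyl carbon C5 sits on C7 and the ring oxygen O9 sits on C8, so a bridge of two atoms spans these ring carbons. C7 is also bonded to the ring carbon that carries the methyl group, and C8 to the ring carbon that carries the acetoxymethyl side chain. A second bridge joins C7 and C8 through C6 and C3, which share a double bond. The step drawn here, read from left to right, is a retro-Diels-Alder loss of carbon dioxide from the bicyclic adduct of a 2-pyrone and an alkene. The bonds C7-C5 and C8-O9 break. C7-C6 rises to a double bond, C3-C8 rises to a double bond, C6-C3 drops to a single bond and O9-C5 rises to a double bond. Carbon dioxide leaves as `O=C=O`, and the ring of six carbons stays behind as the diene `CC(=O)OC[C@@H]1C=CC=C[C@H]1C`.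

The forecaster reasoned that the barrier should lie beneath that of a hydrocarbon analogue, since the carbonyl group should stabilise the developing allylic and carboxyl character. It thought that the alkyl substituents should add only a slight push. The forecaster reasoned that losing carbon dioxide should release energy, since that molecule was exceptionally stable and the ring would gain a conjugated diene. It argued that trading two sigma bonds for new pi bonds should keep that release in bounds.

For the numbers, what follows is electronic energy at ωB97M-V/def2-TZVP on geometries from B3LYP-D3(BJ)/def2-SVP in the gas phase wherever nothing else is named, with each barrier counted from the reactant at its lowest located minimum. The saddle point presents a barrier in electronic energy above the reactant at its lowest located minimum at ωB97M-V/def2-TZVP//B3LYP-D3(BJ)/def2-SVP in the gas phase that comes to 40.0 kcal/mol. For this height, the blind forecast of 30.0 kcal/mol for the barrier in electronic energy above the reactant at its lowest located minimum at ωB97M-V/def2-TZVP//B3LYP-D3(BJ)/def2-SVP in the gas phase lies 10.0 kcal/mol under the calculated value. Another starting point serves as well, and from it the calculation reports a barrier in electronic energy above the minimum at the reactant end of the path at ωB97M-V/def2-TZVP//B3LYP-D3(BJ)/def2-SVP in the gas phase that comes to 38.8 kcal/mol.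

The geometries can stay fixed while the level of theory changes. With the saddle point and the minima on both sides kept as optimised at B3LYP-D3(BJ)/def2-SVP, the barrier in electronic energy above the reactant at its lowest located minimum in the gas phase comes to 34.3 kcal/mol at B3LYP-D3(BJ)/def2-SVP, 30.0 kcal/mol at B3LYP-D3(BJ)/def2-TZVP, 43.6 kcal/mol at M06-2X/6-31G(d), 41.3 kcal/mol at ωB97X-D/def2-SVP and 40.0 kcal/mol at ωB97M-V/def2-TZVP. Each of these entries can then be set against the one from the geometry's own level. Going from B3LYP-D3(BJ)/def2-SVP to B3LYP-D3(BJ)/def2-TZVP//B3LYP-D3(BJ)/def2-SVP, in electronic energy in the gas phase, lowers the barrier, counted from the reactant at its lowest located minimum, by 4.3 kcal/mol. On the other side stand two further entries: going from B3LYP-D3(BJ)/def2-SVP to M06-2X/6-31G(d)//B3LYP-D3(BJ)/def2-SVP, in electronic energy in the gas phase, raises the barrier, counted from the reactant at its lowest located minimum, by 9.3 kcal/mol, and going from B3LYP-D3(BJ)/def2-SVP to ωB97X-D/def2-SVP//B3LYP-D3(BJ)/def2-SVP, in electronic energy in the gas phase, raises the barrier, counted from the reactant at its lowest located minimum, by 7.0 kcal/mol.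

The medium is the last thing to vary. Going from the gas phase to a conductor-like polarizable continuum model of acetonitrile at B3LYP-D3(BJ)/def2-SVP, in electronic energy, lowers the barrier, counted from the reactant at its lowest located minimum, by 3.0 kcal/mol, and going from the gas phase to the SMD (solvation model based on density) continuum model of acetonitrile at B3LYP-D3(BJ)/def2-SVP, in electronic energy, lowers the barrier, counted from the reactant at its lowest located minimum, by 2.8 kcal/mol. With the other solvent, going from the gas phase to a conductor-like polarizable continuum model of toluene at B3LYP-D3(BJ)/def2-SVP, in electronic energy, lowers the barrier, counted from the reactant at its lowest located minimum, by 1.7 kcal/mol, and going from the gas phase to the SMD (solvation model based on density) continuum model of toluene at B3LYP-D3(BJ)/def2-SVP, in electronic energy, lowers the barrier, counted from the reactant at its lowest located minimum, by 1.6 kcal/mol.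

What remains is where the step leads. The step ends in a -4.3 kcal/mol reaction energy in electronic energy between the minima at the two ends of the path at ωB97M-V/def2-TZVP//B3LYP-D3(BJ)/def2-SVP in the gas phase. The calculation also has a -7.6 kcal/mol reaction energy in electronic energy between the minima at the two ends of the path at B3LYP-D3(BJ)/def2-SVP in the gas phase. The products show a -0.4 kcal/mol reaction energy in electronic energy between the separate, relaxed molecules of the two sides at ωB97M-V/def2-TZVP//B3LYP-D3(BJ)/def2-SVP in the gas phase. The blind forecast of -15.0 kcal/mol for the reaction energy in electronic energy between the separate, relaxed molecules of the two sides at ωB97M-V/def2-TZVP//B3LYP-D3(BJ)/def2-SVP in the gas phase lies 14.6 kcal/mol under the calculated value.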